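In `[CH2:5]=[CH2:2].NC(=O)[C:1](=O)[CH:6]=O>>NC(=O)[C:1](=O)[CH2:2][CH2:5][CH:6]=O`, C1 is a ketone carbon with an amide group on it, C6 is an aldehyde carbon bonded directly to C1, and C2 and C5 are the two methylene ends of ethene. What changes in this step is this: two carbon-carbon bonds form, a carbon-carbon bond breaks and a carbon-carbon double bond becomes a single bond; the class of this step holds steps that start from two molecules, taken from a public data set and computed anew, that share one pattern of such changes with it. In the steps of one class the same bonds change and the same ones share an atom; the members have at most 10 non-hydrogen atoms. The three carbonyl carbons of the second molecule stand in an unbroken row: the amide carbon, C1 and C6. The amide carbon bears an oxygen and an amino group with two hydrogens, C1 bears its ketone oxygen, and C6 bears its aldehyde oxygen and one hydrogen. Ethene carries hydrogen alone: C2 and C5 each bear two hydrogens and share a double bond. Both molecules are neutral and open-chain, with no formal charge on any atom. The reacting atoms are two from each molecule: C1 and C6 from the one, C2 and C5 from the other. C1-C6 breaks, and C2-C5 drops to a single bond. C2-C1 forms at the ketone carbon, and C5-C6 forms at the aldehyde carbon. At the saddle point C1, C2, C5 and C6 make up a ring of four atoms. The product is an open chain with two new carbon-carbon bonds: C1 now bears a methylene group in place of the aldehyde carbon, and C6 bears a methylene group in place of the ketone carbon. Both barriers count from the separated molecules, at B3LYP-D3(BJ)/def2-SVP, with geometries and harmonic frequencies of that level, as ideal gases at 298.15 K and 1 atm each; in this class two molecules meet at the saddle point. Zero-point energy, thermal enthalpy and entropy all change on the way up; the first two changes, and minus the temperature times the third, make the electronic barrier a free energy of activation. This step's barrier: 40.3 kcal/mol in electronic energy, 53.2 kcal/mol in free energy; the correction is +12.9 kcal/mol. At the saddle point the two partners travel and tumble as one body; the free motion that is lost shows in the entropy term, +12.9 kcal/mol by itself. Among 186 steps of this class the correction runs from +12.2 kcal/mol to +15.2 kcal/mol in four cases of five, with +13.8 kcal/mol as its median; the step told here lies inside that range. Adding 13.8 kcal/mol to the electronic barrier of each of these steps gave the one in free energy to within 1.6 kcal/mol in at least four cases in five: the margin to keep. Applied here the rule yields 54.1 kcal/mol, the calculation 53.2 kcal/mol; that leaves 0.9 kcal/mol, which is inside the margin.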